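`CO[C:4]1=[CH:9]C[CH:1]=[CH:3]1.FC(F)[CH:2]=[O:5]`

Notes for later, on this cycloaddition pair. The methoxy group sits on C4, an inner carbon of the five-membered ring, and C3 is the other inner carbon. The ring ends C9 and C1 are linked by a methylene bridge. On the aldehyde, the difluoromethyl group sits on C2, the carbonyl carbon, which carries O5.

The step as drawn: `CO[C:4]1=[CH:9]C[CH:1]=[CH:3]1.FC(F)[CH:2]=[O:5]>>CO[C:4]1=[CH:3][C@@H:1]2C[C@H:9]1[C@H:2](C(F)F)[O:5]2`. C9-C2 forms and C1-O5 forms. C2-O5 drops to a single bond, C9-C4 drops to a single bond, C3-C1 drops to a single bond, and C4-C3 rises to a double bond.

As drawn, from left to right, this step is a hetero-Diels-Alder reaction of a diene with a heterodienophile.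

From the structures the forecaster reasoned that the methoxy group on C4 would act as a strong donor. It expected the difluoromethyl group to make the aldehyde a good electrophilic partner. The forecaster mistakenly reasoned that the donor would push the largest diene coefficient onto C1, and that the electronically preferred pairing would join C1 to C2; a donor on C4 in fact puts the largest HOMO coefficient on C9, so the matched pairing joins C9 to C2. On the forecaster's mistaken premise, joining C9 to C2 and C1 to O5 would be the less polarized, higher-energy arrangement. The forecaster therefore expected a barrier noticeably above that of a perfectly matched pairing; it expected the locked diene and the activated aldehyde to keep that barrier moderate.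

For the reaction energy the forecaster reasoned that two pi bonds would become two sigma bonds. The forecaster thought that the new carbon-oxygen single bond would give less driving force than an all-carbon case, and, mistakenly, that lost conjugation of the methoxy group would reduce it slightly further; the group in fact stays conjugated, as the product is still an enol ether. It expected a clearly downhill but not deeply exothermic change.

Convention for these notes: unless something else is named, barriers are counted from the separated molecules and given in electronic energy, in the gas phase, at ωB97M-V/def2-TZVP//B3LYP-D3(BJ)/def2-SVP. The calculation places the saddle point at a 9.4 kcal/mol barrier above the separated molecules, in electronic energy at ωB97M-V/def2-TZVP//B3LYP-D3(BJ)/def2-SVP in the gas phase. The blind forecast of 21.0 kcal/mol for the barrier in electronic energy above the separated molecules at ωB97M-V/def2-TZVP//B3LYP-D3(BJ)/def2-SVP in the gas phase turned out 11.6 kcal/mol too high.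

Now the ladder of energy kinds. Zero-point energy brings an 11.8 kcal/mol barrier above the separated molecules, in electronic energy with zero-point energy at ωB97M-V/def2-TZVP//B3LYP-D3(BJ)/def2-SVP in the gas phase. Enthalpy is the next rung, with a 10.9 kcal/mol barrier above the separated molecules, in enthalpy at ωB97M-V/def2-TZVP//B3LYP-D3(BJ)/def2-SVP in the gas phase. The step to free energy gives a 25.6 kcal/mol barrier above the separated molecules, in free energy (harmonic, 1 atm) at ωB97M-V/def2-TZVP//B3LYP-D3(BJ)/def2-SVP in the gas phase. Treating the low modes after Grimme gives a 25.8 kcal/mol barrier above the separated molecules, in free energy (low modes after Grimme, 1 atm) at ωB97M-V/def2-TZVP//B3LYP-D3(BJ)/def2-SVP in the gas phase.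

The standard state of a free energy for dissolved species is a fixed solute concentration, the molar reference, in place of a fixed gas pressure. That reference gives a 23.9 kcal/mol barrier above the separated molecules, in free energy (low modes after Grimme, 1 M) at ωB97M-V/def2-TZVP//B3LYP-D3(BJ)/def2-SVP in the gas phase. The harmonic counterpart is a 23.7 kcal/mol barrier above the separated molecules, in free energy (harmonic, 1 M) at ωB97M-V/def2-TZVP//B3LYP-D3(BJ)/def2-SVP in the gas phase.

The count can also start at the complex, the minimum at the reactant end of the path. From that zero the calculation has a 15.6 kcal/mol barrier above the complex of the two partners, in electronic energy at ωB97M-V/def2-TZVP//B3LYP-D3(BJ)/def2-SVP in the gas phase. The free-energy counterpart is an 18.4 kcal/mol barrier above the complex of the two partners, in free energy (low modes after Grimme, 1 M) at ωB97M-V/def2-TZVP//B3LYP-D3(BJ)/def2-SVP in the gas phase.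

Last, where the step leads, to the bridged ether `COC1=C[C@@H]2C[C@H]1[C@H](C(F)F)O2`. The path closes with a reaction energy that comes to -11.5 kcal/mol between the minima at the two ends of the path, in electronic energy at ωB97M-V/def2-TZVP//B3LYP-D3(BJ)/def2-SVP in the gas phase. The geometry method alone has a reaction energy that comes to -7.8 kcal/mol between the minima at the two ends of the path, in electronic energy at B3LYP-D3(BJ)/def2-SVP in the gas phase. The two sides show a reaction energy that comes to -20.7 kcal/mol between the separate, relaxed molecules of the two sides, in electronic energy at ωB97M-V/def2-TZVP//B3LYP-D3(BJ)/def2-SVP in the gas phase. The blind forecast of -15.0 kcal/mol for the reaction energy in electronic energy between the separate, relaxed molecules of the two sides at ωB97M-V/def2-TZVP//B3LYP-D3(BJ)/def2-SVP in the gas phase turned out 5.7 kcal/mol too high.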